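`CC[C:6](=[O:2])/[C:1](c1ccco1)=[C:4](/C)[O:3][SiH3:9]`

Notes on this one, for later. First, what sits where. C1 carries the furan ring and stands between C6 and C4. C6 carries an ethyl group and the carbonyl oxygen O2. C4 carries a methyl group and O3, and O3 carries the silyl group through Si9. The reaction as drawn:

`CC[C:6](=[O:2])/[C:1](c1ccco1)=[C:4](/C)[O:3][SiH3:9]>>CC/[C:6]([O:2][SiH3:9])=[C:1](\c1ccco1)[C:4](C)=[O:3]`

The step drawn here, read from left to right, is a 1,5-shift of a silyl group between the two oxygens of a silyl enol ether of a 1,3-dicarbonyl compound.

Reading the drawing, O2-Si9 forms and O3-Si9 breaks. C6-C1 rises to a double bond, and so does C4-O3. O2-C6 drops to a single bond, and so does C1-C4.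

What would one expect from the structures alone? The forecaster pictured silicon bridging the two oxygens. It reasoned that silicon would accept a fifth ligand easily. It also reasoned that the conjugated backbone would hold the two oxygens close. The three hydrogens on silicon should leave that center unhindered and electrophilic. The forecaster thought that the furan ring would change the picture only a little. It inferred a barrier from these points. The forecaster reasoned that the two sides would be near mirror images. It thought that an ethyl group on the double bond would stabilize marginally better than a methyl group, and it assumed that conjugation with the furan ring would stay essentially unchanged. The product should then come out very slightly ahead.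

Now the energies. What follows is electronic energy at ωB97M-V/def2-TZVP on geometries from B3LYP-D3(BJ)/def2-SVP in the gas phase wherever nothing else is named, with each barrier counted from the reactant at its lowest located minimum.

The saddle point has a barrier in electronic energy above the reactant at its lowest located minimum at ωB97M-V/def2-TZVP//B3LYP-D3(BJ)/def2-SVP in the gas phase that comes to 3.6 kcal/mol. The blind forecast of 16.0 kcal/mol for the barrier in electronic energy above the reactant at its lowest located minimum at ωB97M-V/def2-TZVP//B3LYP-D3(BJ)/def2-SVP in the gas phase was 12.4 kcal/mol too high.

Next, the ladder of energy kinds. The first rung shows a barrier in electronic energy with zero-point energy above the reactant at its lowest located minimum at ωB97M-V/def2-TZVP//B3LYP-D3(BJ)/def2-SVP in the gas phase that comes to 3.7 kcal/mol. Then comes a barrier in enthalpy above the reactant at its lowest located minimum at ωB97M-V/def2-TZVP//B3LYP-D3(BJ)/def2-SVP in the gas phase that comes to 3.3 kcal/mol.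

The free energy of activation is the gap in free energy between the transition state and the reactant, the quantity that enters the rate constant in transition-state theory.

The third rung shows a barrier in free energy (harmonic, 1 atm) above the reactant at its lowest located minimum at ωB97M-V/def2-TZVP//B3LYP-D3(BJ)/def2-SVP in the gas phase that comes to 3.7 kcal/mol. A different handling of the soft vibrations brings a barrier in free energy (low modes after Grimme, 1 atm) above the reactant at its lowest located minimum at ωB97M-V/def2-TZVP//B3LYP-D3(BJ)/def2-SVP in the gas phase that comes to 4.0 kcal/mol. Changing the standard state brings a barrier in free energy (harmonic, 1 M) above the reactant at its lowest located minimum at ωB97M-V/def2-TZVP//B3LYP-D3(BJ)/def2-SVP in the gas phase that comes to 3.7 kcal/mol. The same change on the previous rung brings a barrier in free energy (low modes after Grimme, 1 M) above the reactant at its lowest located minimum at ωB97M-V/def2-TZVP//B3LYP-D3(BJ)/def2-SVP in the gas phase that comes to 4.0 kcal/mol.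

Where does the count start? The minimum at the reactant end of the path is a starting point of its own. Counted from there, the calculation has a barrier in electronic energy above the minimum at the reactant end of the path at ωB97M-V/def2-TZVP//B3LYP-D3(BJ)/def2-SVP in the gas phase that comes to 2.8 kcal/mol.

Last, where the step leads.

The step has a -0.5 kcal/mol reaction energy in electronic energy between the minima at the two ends of the path at ωB97M-V/def2-TZVP//B3LYP-D3(BJ)/def2-SVP in the gas phase.

It also has a -0.5 kcal/mol reaction energy in electronic energy between the minima at the two ends of the path at B3LYP-D3(BJ)/def2-SVP in the gas phase.

The two sides show a -0.1 kcal/mol reaction energy in electronic energy between the separate, relaxed molecules of the two sides at ωB97M-V/def2-TZVP//B3LYP-D3(BJ)/def2-SVP in the gas phase.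

The blind forecast of -0.7 kcal/mol for the reaction energy in electronic energy between the separate, relaxed molecules of the two sides at ωB97M-V/def2-TZVP//B3LYP-D3(BJ)/def2-SVP in the gas phase was 0.6 kcal/mol too low, which counts as a hit.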